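What is actually drawn? The step is drawn as `c1(C)cc2[C@H](N[C:2](=[O:7])[O:9][C:1](C)(C)[CH3:6])C(C)(C)COc2cc1>>CC1([C@@H](N[C:2](=[O:9])[OH:7])c2cc(C)ccc2OC1)C.C[C:1](C)=[CH2:6]`. C2 is the carbon of a carbamate group: it carries the doubly bonded O7, the singly bonded O9 and a nitrogen. That nitrogen holds one hydrogen. It is attached to a six-membered ring containing oxygen, and that ring is fused to a benzene ring bearing a methyl group. O9 is joined to C1, which carries two methyl groups and C6, a third methyl carbon. H6 is one of the three hydrogens on C6. Read left to right, the step is a loss of isobutene from a tert-butyl carbamate.

Which bonds must change? One bond forms, O7-H6, and two break, O9-C1 and C6-H6. C2-O7 turns into a single bond, C2-O9 becomes a double bond, and C1-C6 turns into a double bond. The drawing leaves open what the saddle point looks like. Where does H6 stand between C6 and O7 there, and what length does O9-C1 have?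

Reference lengths are needed for that. The two bonds that break measure O9-C1 at 1.46 Å at the path's start and C6-H6 at 1.09 Å at the path's start. The bond that forms measures O7-H6 at 0.98 Å at the product end. The saddle point shows an O7-H6 separation of 1.36 Å and O9-C1 at 2.13 Å and C6-H6 at 1.27 Å in the transition structure.

Lengths give positions. What bonding goes with them? Here, the Wiberg bond orders stem from GFN2-xTB. Around H6 the calculation yields O7-H6 with a bond order of 0.31 at the transition state, beside C6-H6 with a bond order of 0.51. For the oxygen on C1, the optimised structure has O9-C1 with a bond order of 0.24. At C2 the two carbon-oxygen bonds stand as C2-O7 with a bond order of 1.33 and C2-O9 with a bond order of 1.41. In the isobutene fragment, the computed structure has C1-C6 with a bond order of 1.36.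

Two questions remain: how high is the step, and where does it end? The neural network potential OrbMol v2 yielded both energies and geometries. The potential approximates ωB97M-V in def2-TZVPD. The electronic energies were corrected by a small network trained on like steps at the potential's target DFT level. The measure is gas-phase electronic energy, from the minimum on the reactant side. The step has an activation barrier of 44.0 kcal/mol. The products come with a reaction energy of 12.7 kcal/mol from one end of the path to the other, where the products remain together as one complex. One starting conformer underlies the barrier. Zero-point energy is not part of the electronic energies, and a hydrogen moves in this step.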